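`FC(F)(F)[C:10]([CH:7]=[C:3]=[O:4])=[O:1].C[C:9](CC(F)(F)F)=[O:8]>>C[C@:9]1(CC(F)(F)F)[O:1][C:10](C(F)(F)F)=[CH:7][C:3](=[O:4])[O:8]1`

`FC(F)(F)[C:10]([CH:7]=[C:3]=[O:4])=[O:1].C[C:9](CF)=[O:8]>>C[C@@:9]1(CF)[O:1][C:10](C(F)(F)F)=[CH:7][C:3](=[O:4])[O:8]1`

Taken from left to right as drawn, the one reaction is a [4+2] cycloaddition of an alpha-oxoketene with a carbonyl compound to a 1,3-dioxin-4-one and so is the other.

The trifluoromethyl member and the fluoro member share their left-hand alpha-oxoketene, `FC(F)(F)[C:10]([CH:7]=[C:3]=[O:4])=[O:1]`, in which C10 bears O1 and is joined through C7 to C3, with O4 on C3. The second molecule on the left is a ketone in each case, with O8 on C9: `C[C:9](CC(F)(F)F)=[O:8]` in the trifluoromethyl member and `C[C:9](CF)=[O:8]` in the fluoro member. On the right-hand side stands one molecule per member, `C[C@:9]1(CC(F)(F)F)[O:1][C:10](C(F)(F)F)=[CH:7][C:3](=[O:4])[O:8]1` for the trifluoromethyl member and `C[C@@:9]1(CF)[O:1][C:10](C(F)(F)F)=[CH:7][C:3](=[O:4])[O:8]1` for the fluoro member. Each of these contains a six-membered ring. Around that ring the atoms run C9, O1, C10, C7, C3, O8. In both reactions the right-hand side has two bonds that the left-hand side lacks, O1-C9 and C3-O8. No bond breaks as drawn. O1-C10 drops to a single bond, C7-C3 drops to a single bond, C9-O8 drops to a single bond, and C10-C7 rises to a double bond. The one group that differs stands on the methylene carbon of the ketone: a trifluoromethyl group in the trifluoromethyl member, a fluorine atom in the fluoro member. That methylene carbon is bonded to C9 on both sides of each reaction, which places the group one carbon removed from C9, an atom whose bonds change.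

Reaction energies are ranked with their signs, the more negative being the lower, and not ranked at 1.0 kcal/mol or less apart; what is compared throughout is the electronic reaction energy in the gas phase; one definition serves both members: right-hand side less left-hand side, taken between the separate, relaxed molecules of the two sides; the four numbers rest on the structures optimised at B3LYP-D3(BJ)/def2-SVP.

At M06-2X/def2-TZVP the reaction energy of the trifluoromethyl member is -28.4 kcal/mol and that of the fluoro member -30.0 kcal/mol: a difference of 1.6 kcal/mol, and the fluoro member lies lower.

The trifluoromethyl member's reaction energy at ωB97M-V/def2-TZVP amounts to -27.2 kcal/mol, the fluoro member's to -28.2 kcal/mol; the two differ by 1.0 kcal/mol: too close to call.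

Run the fluoro member's reaction forwards and the trifluoromethyl member's backwards, on paper: the energy of that exchange is the fluoro member's reaction energy less the trifluoromethyl member's.

From M06-2X/def2-TZVP to ωB97M-V/def2-TZVP, +1.2 kcal/mol is the shift of the trifluoromethyl member's reaction energy and +1.8 kcal/mol that of the fluoro member's; the difference reads -1.6 kcal/mol at M06-2X/def2-TZVP and -1.0 kcal/mol at ωB97M-V/def2-TZVP and so changes by 0.6 kcal/mol.

For this class the count runs over 824 pairs, which draw on 468 reactions: this change of level shifts a reaction energy by 1.9 kcal/mol and the difference within a pair by 0.3 kcal/mol, median sizes; in eight pairs out of ten the difference changes by at most 0.5 kcal/mol; for the 567 pairs that can be ranked at M06-2X/def2-TZVP, the ranking at ωB97M-V/def2-TZVP is the same in 527, reversed in none and too close to call in 40; that count includes this pair.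

On a further pair from this class, no correction is applied: the difference at M06-2X/def2-TZVP is taken over at ωB97M-V/def2-TZVP, and eight times out of ten that misses by 0.5 kcal/mol or less; the ranking is kept in 527 of 567 ranked pairs; single reaction energies are shifted at least twice as much, 1.9 kcal/mol against 0.3 kcal/mol in the median; the counts compare one setting with the other and give no verdict on either level.

In this pair the difference changes by 0.6 kcal/mol, outside the rule's 0.5 kcal/mol; the fluoro member lies lower at M06-2X/def2-TZVP, while at ωB97M-V/def2-TZVP no lower member can be named.

How often such an estimate holds was counted on some computed cases of the class; for further cases it may hold less often.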